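In `Clc1cccc([C:4]2=[C:3](Cl)[C@@H:2]3CC[C@H:7]2[C:9]3=[O:8])c1>>[O+:8]#[C-:9].Clc1cccc([C:4]2=[CH:7]CC[CH:2]=[C:3]2Cl)c1`, a chlorine atom sits on C3 and a meta-chlorophenyl group on C4, and these two alkene carbons stand next to the bridgehead carbons C2 and C7, with C2 bonded to C3 and C7 bonded to C4. The step drawn here, read from left to right, is a cheletropic loss of carbon monoxide from a cyclic ketone to a diene. The reactant, `[O:8]=[C:9]1[C@H:2]2CC[C@@H:7]1[C:4](c1cccc(Cl)c1)=[C:3]2Cl`, is a bicyclic ketone. Its six-membered carbocycle holds the double bond C3-C4 on one side and two methylene carbons on the other, and the carbonyl carbon C9 forms a bridge between C2 and C7. C9 lies in two five-membered rings of the drawn ketone, one running through C3 and C4, the other through the two methylene carbons. Each bridgehead carbon bears one hydrogen, one methylene carbon, one alkene carbon and C9. Between reactant and products, C2-C9 breaks and C7-C9 breaks, so C9 leaves with O8 as carbon monoxide, `[C-:9]#[O+:8]`. C9-O8, drawn as a double bond in the ketone, is drawn as a triple bond in this small molecule, with a formal positive charge on O8 and a formal negative charge on C9. In the ring, C2-C3 rises to a double bond, C4-C7 rises to a double bond, and C3-C4 drops to a single bond. The organic product, `Cl[C:3]1=[CH:2]CC[CH:7]=[C:4]1c1cccc(Cl)c1`, is an unbridged cyclohexadiene: C2 and C7 are now alkene carbons with one hydrogen each, C3 still bears its chlorine and C4 its aryl group. On geometries from B3LYP-D3(BJ)/def2-SVP throughout: electronic energies in the gas phase, with barriers from the reactant at its lowest located minimum. The barrier of this step: 37.4 kcal/mol at B3LYP/def2-SVP; 36.5 kcal/mol at B3LYP-D3(BJ)/def2-SVP; the move, -0.9 kcal/mol. Among the 378 steps of its class computed alike the median move is -1.1 kcal/mol; between -1.8 kcal/mol and -0.6 kcal/mol lie eight of ten: this step lies inside that span. A next step of this class computed alike: its barrier at B3LYP/def2-SVP plus the class's median, give or take 0.7 kcal/mol, is what to expect at B3LYP-D3(BJ)/def2-SVP: it held in eight of ten or more of these steps. For this step the sum is 36.3 kcal/mol and the barrier at B3LYP-D3(BJ)/def2-SVP 36.5 kcal/mol: 0.2 kcal/mol apart, within the allowance.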